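Student: Which bonds change in this step, and what margin do I keep for a further step of the same class?

Tutor: Take the groups at the reacting atoms as drawn in `[CH:7]#[N+:6][CH2-:5].COC[N:2]=[C:1](C)C>>COC[N:2]1[CH2:5][N:6]=[CH:7][C:1]1(C)C`: C1 carries two methyl groups and a double bond to N2, N2 carries a methoxymethyl group, C5 is a methylene end with a formal negative charge, and C7 carries one hydrogen and a triple bond to N6, the atom with the formal positive charge. As drawn, from left to right, this step is a 1,3-dipolar cycloaddition of a nitrile ylide to an imine. The ylide is a chain of three heavy atoms, C7, N6 and C5, with hydrogens as its only substituents. The two reacting atoms of the imine are the ends of its double bond. On the product side stands one neutral molecule, a ring of five atoms: two nitrogens and three carbons. Two bonds form: C7-C1 joins the hydrogen-bearing end of the ylide to the imine carbon, and C5-N2 joins its methylene end to the imine nitrogen. No bond is gone outright; C1-N2 drops to a single bond. Between N6 and C7 the product has a double bond where the ylide has a triple one. In the product, C1 bears N2, C7 and the two methyl groups, and C5 is a methylene between two nitrogens.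

Reaction energies are differences between the separate, relaxed molecules of the two sides; the energies are electronic, in the gas phase; only the level of the energy changes: the geometries are those of B3LYP-D3(BJ)/def2-SVP. This step's reaction energy is -63.5 kcal/mol at M06-2X/def2-TZVP and -66.2 kcal/mol at ωB97M-V/def2-TZVP: the reaction energy shifts by -2.7 kcal/mol. Within the class, over 45 counted steps, the same change of level shifts the reaction energy by -2.6 kcal/mol in the median, by -3.1 kcal/mol to -2.2 kcal/mol in eight of ten; this step, one of those counted, lies inside that span. With a further step of this class in hand, its reaction energy at M06-2X/def2-TZVP less 2.6 kcal/mol stands for the one at ωB97M-V/def2-TZVP; the margin is 0.5 kcal/mol (how far the span above reaches from its median); that margin is on the change of level alone. Applied to this step, the rule turns -63.5 kcal/mol into -66.1 kcal/mol (less 2.6 kcal/mol), where ωB97M-V/def2-TZVP gives -66.2 kcal/mol; the difference, 0.1 kcal/mol, is inside the margin.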